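Every bond stays in place through this step: the thiazole ring with its phenyl groups, the quinoline, and the amide link between them. Here is the molecule: `c1cc2c(cccc2)[n:8][c:4]1[C:2](=[O:7])[NH:1][c:3]1[s:5]c(nc1-c1ccccc1)-c1ccccc1`. C3 of the thiazole ring carries N1, N1 carries H1, and C2 joins N1 to O7 and to C4 of the quinoline, where N8 sits beside C4. Which bond turns? The motion is a rotation around the bond from carbon to nitrogen of an N-aryl amide. The moving part is C2-N1, with the thiazole ring on its nitrogen side and the quinoline on its carbon side. Both energies and geometries were produced by OrbMol v2 (a neural network potential).

A forecaster went first, holding the drawing, the kind of step, a note on the starting form and no number. It took C2-N1 for a bond with partial double-bond character and read the start as the less favoured cis-type amide, with C3 on the same side as C4 and the aromatic rings crowding each other until at least one twisted and lost conjugation. The end looked much lower to it: an ordinary trans-type amide, with H1 pointing at N8 in a five-membered internal hydrogen bond, O7 resting beside S5 and away from N8, and the whole core free to become flat. At the saddle it pictured the nitrogen lone pair perpendicular to the carbonyl system, with amide resonance lost and part of that loss recovered by donation into the thiazole. It judged the climb from the stable end normal to slightly high for an aryl amide, and reasoned that the strained start had only a short climb left. It also reasoned that C2-N1 would stretch at the saddle as its double-bond character went.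

What does the turn cost? Numbers mean gas-phase electronic energy, counted from the starting minimum. The calculation yields a barrier of 17.2 kcal/mol. The path was traced from a single initial conformer. Counted from the start, the final form is 3.8 kcal/mol lower, leaving 21.0 kcal/mol for the reverse step.

What actually moves? H1 and C3 trade places: H1 is on the side of O7 at the start, C3 at the end. The torsion O7-C2-N1-H1 reads 69° at the transition state, against about 5° at the start and about -175° at the end, and the torsion O7-C2-N1-C3 reads -60° at the saddle point, against about -170° at the start and about 0° at the end. At the saddle point H1 and C3 straddle the carbonyl plane and lean toward O7. How far does the axis stretch? At the saddle point C2-N1 measures 1.44 Å; it is 1.37 Å at the start and 1.36 Å at the end. And the nitrogen? The sum of the three bond angles at N1 goes from 359° at the start to about 340° at the transition state and to 360° at the end. Just one of the two paths over the top was followed. What does H1 find on the quinoline side? The distance H1···N8 comes to 3.4 Å at the saddle point, against 3.8 Å at the start and 2.2 Å at the end. What of the thiazole side? The group joined through N1-C3 turns as well, and at the transition state the departure from flat about N1-C3 comes to about 40°; it is about 65° at the start and about 60° at the end. The forecaster's guess of a flat core at the end did not hold in this calculation. C2-O7 goes from 1.21 Å through 1.20 Å at the saddle to 1.21 Å, and at the transition state C2-C4 comes to 1.50 Å; it is 1.51 Å at the start and 1.51 Å at the end. OrbMol v2 stands in for ωB97M-V with def2-TZVPD.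

Now set the forecast beside these results. On the barrier the forecaster named 12.0 kcal/mol, which is 5.2 kcal/mol too low. The guess of -10.0 kcal/mol for the end minus the start lay 6.2 kcal/mol too low. The guess of 1.43 Å for the axis at the saddle point was 0.01 Å too short.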